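`CO[c:9]1o[cH:3][cH:5][cH:8]1.C/[CH:2]=[CH:7]\C#N`

The ring to keep in view is the one of six reacting atoms at the saddle point, C9, C8, C5, C3, C7 and C2, in this reaction: `CO[c:9]1o[cH:3][cH:5][cH:8]1.C/[CH:2]=[CH:7]\C#N>>CO[C@:9]12O[C@H:3]([CH:5]=[CH:8]1)[C@H:7](C#N)[C@@H:2]2C`. The step drawn here, read from left to right, is a Diels-Alder reaction. Note to self: the diene `CO[c:9]1[cH:8][cH:5][cH:3]o1` is a furan, a five-membered ring of C9, C8, C5, C3 and one oxygen. C9 sits on that oxygen and carries a methoxy group; C3 is the other carbon on the oxygen and carries a hydrogen. As drawn, the double bonds of the diene are C9-C8 and C5-C3. The dienophile `C/[CH:2]=[CH:7]\C#N` is an alkene with a cis double bond C2-C7: C2 bears a methyl group and C7 a cyano group. The saddle point is endo, with the cyano group as reference. Two bonds form, C9-C2 and C3-C7. C9-C8, C5-C3 and C2-C7 each drop to a single bond, and C8-C5 rises to a double bond. The product is a bicycle with the oxygen as a bridge between C9 and C3: C9 now bears the methoxy group and C2, C3 bears a hydrogen and C7.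
In this class two molecules meet at the saddle point; level, geometries and harmonic frequencies: B3LYP-D3(BJ)/def2-SVP, gas phase; both barriers count from the separated molecules. The zero-point energy is the vibrational energy left at absolute zero; the saddle point's share less the starting point's is added to the electronic barrier. +1.2 kcal/mol: that is the correction of this step, whose barrier is 16.9 kcal/mol in electronic energy and 18.1 kcal/mol with zero-point energy. 3,922 of this class's steps give a median correction of +1.7 kcal/mol; their middle four fifths span +1.3 kcal/mol to +2.1 kcal/mol; the step told here lies under that range. A margin of 0.4 kcal/mol around the electronic barrier plus 1.7 kcal/mol took in at least four in five of these steps: keep it for a further step. Here: 16.9 kcal/mol plus 1.7 kcal/mol makes 18.6 kcal/mol, against 18.1 kcal/mol computed: 0.5 kcal/mol apart, outside the margin.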